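Could you take me through `COC(=O)[C:6]1=[C:3](OC(C)=O)[CH2:1][O:4][C:9](=O)[CH2:5]1>>COC(=O)[C:6]([C:3](OC(C)=O)=[CH2:1])=[CH2:5].O=[C:9]=[O:4]` and tell me how far along its path the saddle point lies, and where that stands among steps of its kind?

Let us start with the bonds. Two bonds have to break, C5-C9 and C1-O4, and no bond joins two atoms that are apart in the reactant. Now look at the molecule that carries them. The reactant, `COC(=O)[C:6]1=[C:3](OC(C)=O)[CH2:1][O:4][C:9](=O)[CH2:5]1`, contains one six-membered ring. Walk round it and you meet every atom that matters: C6 is double-bonded to C3, C3 is joined to the methylene carbon C1, C1 to the ring oxygen O4, O4 to the carbonyl carbon C9, C9 to the methylene carbon C5, and C5 closes the ring at C6. On the other side of the arrow stand two molecules, the open-chain diene `C=C(OC(C)=O)C(=C)C(=O)OC` and carbon dioxide `O=C=O`.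

The step drawn here, read from left to right, is a retro-hetero-Diels-Alder loss of carbon dioxide from a 3,6-dihydro-2-pyranone to a diene.

Let me take the atoms in two groups. C9 departs with O4 and with its own carbonyl oxygen, and these three atoms are the carbon dioxide. O4-C9 rises to a double bond. The other four ring carbons stay joined as a chain, C1, C3, C6 and C5 in that order. C3-C1 rises to a double bond, and so does C5-C6, while C6-C3 drops to a single bond. The one double bond inside the ring has become two double bonds in the chain, with C1 and C5 as its methylene ends.

Next, what does this step bear at those atoms? C6 carries a methyl ester group, and C3 carries an acetoxy group, bonded through its oxygen. Both groups stay where they are in the diene, on its two inner carbons, which are neighbours. C1 and C5 bear two hydrogens each and no other group. So C5, one end of the breaking carbon-carbon bond, stands next to the carbon with the ester group, and C1, one end of the breaking carbon-oxygen bond, stands next to the carbon with the acetoxy group.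

At B3LYP-D3(BJ)/def2-SVP in the gas phase: electronic energies, counted from the minimum at the reactant end of the path; a bond's progress is the share made of its change in Wiberg bond order between the path's two ends. This step's barrier is 45.5 kcal/mol and its reaction energy -0.5 kcal/mol. The saddle point in numbers: C5-C9 1.77 Å (bond order 0.60) and C1-O4 2.16 Å (bond order 0.30). There the two breaking bonds have come 53% of their way on the mean; in its class, 494 steps computed alike, the median is 53% and eight of ten lie between 50% and 56%: this step lies inside that span. Halved at the median of their reaction energies, -0.4 kcal/mol, these steps show a median of 53% at the saddle points of the half with the lower reaction energies and of 54% in the other half: within a point of each other: in this class the two halves do not part; this step is of the half with the lower reaction energies. Beside two other classes computed alike, from the most downhill on, each with its median reaction energy and the median of how far the bonds have come at its saddle points: 69 steps of the kind a 1,3-dipolar cycloaddition of a nitrile oxide to a nitrile: -52.6 kcal/mol, 21%; 237 steps of the kind a four-electron ring opening of a 2H-oxete: -27.4 kcal/mol, 49%; this step's own class, 494 steps: -0.4 kcal/mol, 53%. Of every 100 steps of this step's class 0 have the bond in C5-C9's place further along at the saddle point, 100 the one in C1-O4's place, and in 0 the two are level or no call can be made; in this step C1-O4 is the further along. A next step of this step's class has 3 points to allow for around the class's median: eight of ten or more of its steps keep within that.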